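Bonds form and break around palladium in this step: `[Pd:6]<-1([c:2]2sc3c(NC(=NS3(=O)=O)NC)c2)(<-[CH2:3]=[CH2:4]1)(<-[P:5](c1ccccc1)(C)C)[Br:1]>>[Pd:6]1<-2(<-[cH]3[c:2]2(sc2c3NC(=NS2(=O)=O)NC)[CH2:3][CH2:4]1)(<-[P:5](C)(C)c1ccccc1)[Br:1]`. In the drawing C2-C3 forms while Pd6-C3 breaks and Pd6-C2 loosens. In kind, the step is an insertion of an alkene into a bond between palladium and an aryl carbon. An arrow marks a ligand atom that lends electrons to the metal, and neighbouring carbons with arrows are held side-on as one unit. The source of both energies and geometries is OrbMol v2 (a neural network potential).

At the start, Pd6 holds a thiophene ring through its carbon C2. That thiophene ring is fused to a second ring, which contains a sulfonyl group and a carbon flanked by nitrogen atoms, and a methylamino group sits on that carbon. This fused framework keeps its connections throughout the step. C3 and C4 begin as the ethene unit, bonded to each other. The ligands on Pd6 at the start include dimethylphenylphosphine and bromide. At the end, C3 is bonded to C2 and C4 is bonded to Pd6, and the former ethene unit has become a chain of methylene groups linking the ring to the metal.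

The drawing leaves several matters open, and each can be put as a question. Which atoms lie opposite each other on Pd6, and which arrangements were computed? On Pd6, C2 lies opposite Br1 at the start and C4 opposite P5 at the end, and no rearranged form was computed. In what position does the alkene begin? At the start the alkene already lies in the plane of the other ligands, and the cost of turning it from an upright form is not counted. How is the ring that moved held once the step ends? At the end the ring that moved is held side-on by Pd6, through C2 and a neighbouring carbon, drawn as two arrows.

The shape at the three points can be followed first through the carbon framework. C2-C3 runs from 2.72 Å before the step to 1.95 Å at the saddle point and to 1.51 Å after the step. C4-C3 moves from 1.35 Å before the step to 1.42 Å at the transition state and to 1.52 Å after the step. The contacts at the metal come next, beginning with the carbon atoms. Pd6-C2 goes from 2.01 Å before the step to 2.08 Å at the transition state. Before the step Pd6-C3 is 2.38 Å, at the transition state 2.39 Å, after the step 2.69 Å. Pd6-C4 is 2.10 Å in the transition structure and 2.04 Å after the step. The remaining ligands and the angle at the metal complete the picture. At the saddle point Pd6-P5 reads 2.33 Å; it is 2.27 Å before the step and 2.41 Å after the step. Pd6-Br1 goes from 2.52 Å through 2.47 Å at the saddle point to 2.44 Å. The angle C2-Pd6-C4 moves from 109° before the step to 87° in the transition structure.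

OrbMol v2 imitates ωB97M-V/def2-TZVPD, and a small network trained at this level on like steps corrected the electronic energies. The energies of the step come next. Gas-phase electronic energy is meant, measured from the first minimum, except where stated. The insertion carries a barrier of 17.5 kcal/mol in electronic energy. The barrier is that of a single starting conformer. Counted from the start, the final form is 5.6 kcal/mol lower in electronic energy. The final form faces a return barrier of 23.1 kcal/mol in electronic energy. The forward step has 19.0 kcal/mol as the free energy of activation at 298 K and one atmosphere (low modes after Grimme). In free energy at 298 K the end lies at -4.3 kcal/mol against the start. The correction enters the electronic energy only, and the thermal terms are the potential's own.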